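`C1COC([CH2:4][OH:8])O1.C1CC1[CH:1]=[O:3]>>C1COC([CH:4]=[O:8])O1.C1CC1[CH2:1][OH:3]`

`COC[CH2:4][OH:8].C1CC1[CH:1]=[O:3]>>COC[CH:4]=[O:8].C1CC1[CH2:1][OH:3]`

Taken from left to right as drawn, the one reaction is an uncatalysed transfer of two hydrogens from an alcohol to a carbonyl group and so is the other.

One change separates the two reactions: the group on C4. In the 1,3-dioxolan-2-yl member that group is a ring carbon carrying two ring oxygens, which are linked by a two-carbon bridge; in the methoxymethyl member it is a methylene carbon carrying a methoxy oxygen. The left-hand side of each is an alcohol, with C4 bearing H4 and O8 and with O8 bearing H8, beside cyclopropanecarbaldehyde, whose C1 is double-bonded to O3. The right-hand side of each is an aldehyde built on C4, beside cyclopropylmethanol. The bond changes are the same in both members. H4-C1 and H8-O3 are new bonds on the right-hand side; H4-C4 and O8-H8 are lost. C4-O8 rises to a double bond, and C1-O3 drops to a single bond. The changed group sits on C4 itself, an atom whose bonds change, on both sides: on the alcohol carbon at the left, on the aldehyde carbon at the right. The ring oxygens of the 1,3-dioxolan-2-yl member and the methoxy oxygen of the methoxymethyl member stand two bonds from C4.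

The reaction energies compared are electronic ones, for the gas phase; two reaction energies within 1.0 kcal/mol of each other are too close to call; otherwise the more negative one is named as the lower; both reaction energies are defined alike: the difference between the separate, relaxed molecules of the two sides, with the left-hand side subtracted; structures are not part of the comparison: reactants and products are those optimised at B3LYP-D3(BJ)/def2-SVP for both levels.

The reaction energies at B3LYP/def2-SVP are 9.5 kcal/mol (the 1,3-dioxolan-2-yl member) and 7.8 kcal/mol (the methoxymethyl member): a difference of 1.7 kcal/mol, and the methoxymethyl member lies lower.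

The 1,3-dioxolan-2-yl member has a reaction energy of 9.7 kcal/mol at B3LYP-D3(BJ)/def2-SVP, the methoxymethyl member one of 7.5 kcal/mol: a difference of 2.2 kcal/mol, and the methoxymethyl member lies lower.

The methoxymethyl member's reaction energy less the 1,3-dioxolan-2-yl member's equals the energy of an exchange on paper, in which the methoxymethyl member's reaction runs forwards and the 1,3-dioxolan-2-yl member's backwards.

From B3LYP/def2-SVP to B3LYP-D3(BJ)/def2-SVP, +0.2 kcal/mol is the shift of the 1,3-dioxolan-2-yl member's reaction energy and -0.3 kcal/mol that of the methoxymethyl member's: the difference goes from -1.7 kcal/mol to -2.2 kcal/mol, a change of 0.5 kcal/mol.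

For 249 pairs from 225 reactions of the class, this change of level shifts a reaction energy by 0.6 kcal/mol and the difference within a pair by 0.2 kcal/mol, median sizes; in eight pairs out of ten the difference changes by at most 0.4 kcal/mol; for the 162 pairs that can be ranked at B3LYP/def2-SVP, the ranking at B3LYP-D3(BJ)/def2-SVP is the same in 152, reversed in none and too close to call in 10; this pair is part of that count.

For a pair of the class that was not counted, the difference at B3LYP/def2-SVP serves as the estimate at B3LYP-D3(BJ)/def2-SVP, to within 0.4 kcal/mol eight times out of ten; in 152 of the 162 ranked pairs the lower member stays the same; for a single reaction energy the median shift is 0.6 kcal/mol, two times the difference's 0.2 kcal/mol or more; what is measured is the change of level, not the error of either level.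

Carried over unchanged, this pair's difference would be off by 0.5 kcal/mol, outside the 0.4 kcal/mol allowed; at B3LYP/def2-SVP as at B3LYP-D3(BJ)/def2-SVP, the lower reaction energy belongs to the methoxymethyl member.

How often such an estimate holds was counted on some computed cases of the class; for further cases it may hold less often.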